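Notes to self on the fragmentation of `[H]/N=[C:6](\N)[CH2:3][CH2:4][CH:2]=[O:7]`. Read the drawing before anything else. C6 is the amidine carbon: it carries an imine nitrogen, an amino group and the methylene C3. C3 is bonded to the second methylene, C4, and C4 to the aldehyde carbon C2, which carries H2 and the oxygen O7. The two functional groups sit at opposite ends of a two-carbon bridge, and both channels cut that bridge out as ethene.

The fork, with labels. Channel 1 is `[H]/N=[C:6](\N)[CH2:3][CH2:4][CH:2]=[O:7]>>[O+:7]#[C-:2].[CH2:4]=[CH2:3].[H]/N=[CH:6]\N`. Here C3-C6 breaks, C4-C2 breaks and C2-H2 breaks, while C6-H2 forms; the products are carbon monoxide, ethene and the amidine with hydrogen on C6. The reacting atoms make a ring of five at the transition state. Channel 2 is `[H]/N=[C:6](\N)[CH2:3][CH2:4][CH:2]=O>>[CH2:4]=[CH2:3].[H]/N=[C:6](\N)[CH:2]=O`. C3-C6 breaks and C4-C2 breaks as well, but the new bond is C6-C2, which forms between the two end carbons, and the aldehyde group stays whole in `[H]/N=C(\N)C=O`. The ring of reacting atoms there has four members.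

What would one guess from the drawings alone? The forecaster reasoned that channel 2, despite its small ring, would gain a strong carbon-carbon bond between two unsaturated carbons. It thought that conjugation developing between the carbonyl and the amidine should help the transition state, and that the amino group would support C6. The forecaster argued that channel 1 would ask for three bonds to be given up against one new bond to hydrogen. It reasoned that the aldehyde carbon would have to rehybridise completely to become carbon monoxide. The forecaster expected that channel 2 would have the lower barrier.

Convention for the energies: what follows is electronic energy at B3LYP-D3/TZVP in the gas phase wherever nothing else is named, with each barrier counted from the reactant as the data set optimised it on its own. The energies are the RGD1 data set's own, at B3LYP-D3/TZVP; the set assigned each saddle point to its reaction with a trained classifier and reports no path followed from any of them at a DFT level; bond orders and charges are ours, at B3LYP-D3(BJ)/def2-SVP on the data set's geometries. On the two barriers: the blind forecast that channel 2 would have the lower barrier does not hold: the barrier in electronic energy at B3LYP-D3/TZVP in the gas phase (above the reactant as the data set optimised it on its own) on channel 1, 83.5 kcal/mol, and that on channel 2, 83.8 kcal/mol, are about the same.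

Now each saddle point in turn. One definition beforehand: bond orders are Wiberg bond orders in the IAO basis, at B3LYP-D3(BJ)/def2-SVP on the data set's geometries. The optimised structure has lengths of 1.26 Å for C6-H2 and 1.46 Å for C2-H2 and 2.18 Å for C3-C6 and 1.81 Å for C4-C2 at the transition state of channel 1. For the hydrogen shift, C6-H2 has made 59% of its change in bond order, and C2-H2 has made 59% of its change in bond order. For the two carbon-carbon bonds that break, C3-C6 has made 60% of its change in bond order, and C4-C2 has made 37% of its change in bond order. Also worth keeping: C6-H2 is further along than C4-C2 at the transition state of channel 1.

The four-membered saddle point shows lengths of 1.88 Å for C6-C2 and 2.22 Å for C3-C6 and 1.69 Å for C4-C2 at the transition state of channel 2. For the new bond, C6-C2 has made 53% of its change in bond order. On the bridge, C3-C6 has made 73% of its change in bond order, and C4-C2 has made 32% of its change in bond order. Between the amidine-side cleavage and the new bond, C3-C6 is further along than C6-C2 at the transition state of channel 2.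

Position of the saddle points: the transition state is central in both channels. Product sides compared: the reaction energy in electronic energy at B3LYP-D3/TZVP in the gas phase (between the molecules of the two sides, each as the data set optimised it on its own) on channel 1, 33.3 kcal/mol, is higher than that on channel 2, 25.9 kcal/mol.

Back to the barriers for the verdict: the barrier in electronic energy at B3LYP-D3/TZVP in the gas phase (above the reactant as the data set optimised it on its own) of channel 2 and that of channel 1 lie 0.3 kcal/mol apart, which counts as about the same. Bottom line for later use: channel 1 and channel 2 lie too close to name a winner.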